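`C[S:4][O:6][C:1]1([C:2]#[C:5]c2c(F)c(F)c(F)c(F)c2F)CCC1`

Start with what sits on the reacting atoms; you can read that from the drawing alone. C1 belongs to a cyclobutane ring. It carries O6, and O6 is bonded to S4, which bears a methyl group. C1 also carries C2, one end of an alkyne, and the other end of that alkyne, C5, bears a benzene ring with five fluorine atoms on it. What becomes of all this? Here is the reaction as drawn: `C[S:4][O:6][C:1]1([C:2]#[C:5]c2c(F)c(F)c(F)c(F)c2F)CCC1>>C[S@@:4](=[O:6])[C:5](c1c(F)c(F)c(F)c(F)c1F)=[C:2]=[C:1]1CCC1`. As drawn, from left to right, this step is a [2,3]-sigmatropic rearrangement of a propargylic sulfenate to an allenyl sulfoxide.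

Which bonds change? Compare the two sides. C5-S4 forms and C1-O6 breaks. C2-C1 rises to a double bond, and O6-S4 rises to a double bond. C5-C2 is drawn triple on the left and double on the right.

Where do the geometries come from? The saddle point and the minima on both sides were optimised at B3LYP-D3(BJ)/def2-SVP, and every other level here is a single point on those structures. At the saddle point, the reacting atoms C1, C2, C5, S4 and O6 form a ring of five atoms. Two questions are open. How high is the barrier for this step? And how far does that number differ from level to level?

You need one convention for the energies: unless something else is named, an energy here is an electronic energy at B3LYP-D3(BJ)/def2-SVP in the gas phase and a barrier is counted from the minimum at the reactant end of the path. The calculation gives the step a barrier of 23.0 kcal/mol at B3LYP-D3(BJ)/def2-SVP in the gas phase, in electronic energy, above the minimum at the reactant end of the path. The step also comes with a 12.0 kcal/mol reaction energy at B3LYP-D3(BJ)/def2-SVP in the gas phase, in electronic energy, between the minima at the two ends of the path.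

Now keep every structure and change the level: what comes out with B3LYP/6-31G(d)? The step now has a barrier of 23.6 kcal/mol at B3LYP/6-31G(d)//B3LYP-D3(BJ)/def2-SVP in the gas phase, in electronic energy, above the minimum at the reactant end of the path. It comes with an 11.3 kcal/mol reaction energy at B3LYP/6-31G(d)//B3LYP-D3(BJ)/def2-SVP in the gas phase, in electronic energy, between the minima at the two ends of the path. How far is that barrier from the one at the geometry's own level? Set against B3LYP-D3(BJ)/def2-SVP, B3LYP/6-31G(d)//B3LYP-D3(BJ)/def2-SVP moves the barrier, counted from the minimum at the reactant end of the path, by 0.6 kcal/mol: the two values count as about the same; both barriers are in electronic energy in the gas phase.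

One single point remains, with PBE0-D3(BJ)/def2-SVP. On the same structures, the step has a barrier of 23.4 kcal/mol at PBE0-D3(BJ)/def2-SVP//B3LYP-D3(BJ)/def2-SVP in the gas phase, in electronic energy, above the minimum at the reactant end of the path. It comes with an 11.1 kcal/mol reaction energy at PBE0-D3(BJ)/def2-SVP//B3LYP-D3(BJ)/def2-SVP in the gas phase, in electronic energy, between the minima at the two ends of the path. And the shift this time? Set against B3LYP-D3(BJ)/def2-SVP, PBE0-D3(BJ)/def2-SVP//B3LYP-D3(BJ)/def2-SVP moves the barrier, counted from the minimum at the reactant end of the path, by 0.4 kcal/mol: the two values count as about the same; both barriers are in electronic energy in the gas phase. By experiment this kind of rearrangement runs downhill, even where a calculation makes it uphill: in solution, propargylic sulfenates as a rule turn wholly into the allenyl sulfoxides.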